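`CC(=O)Oc1ccc([C:1]#[N+:7][S-:3])cc1.Br[C:9]#[CH:5]`

Which bonds have to be made and broken at C1-C5, S3-C9, C1-N7 and C5-C9 in `CC(=O)Oc1ccc([C:1]#[N+:7][S-:3])cc1.Br[C:9]#[CH:5]>>CC(=O)Oc1ccc(-[c:1]2[n:7][s:3][c:9](Br)[cH:5]2)cc1`?

As drawn, from left to right, this step is a 1,3-dipolar cycloaddition of a nitrile sulfide to an alkyne.

What stands on the left? The nitrile sulfide is `CC(=O)Oc1ccc([C:1]#[N+:7][S-:3])cc1`, in which C1 and N7 share a triple bond. As drawn, N7 carries a formal positive charge and S3 a formal negative charge. The alkyne is `[CH:5]#[C:9]Br`, whose triple bond is C5-C9.

What stands on the right? The two molecules have become one, the isothiazole `CC(=O)Oc1ccc(-c2cc(Br)sn2)cc1`. Its ring has five members: one nitrogen, one sulfur and three carbons. The drawing of this molecule carries no formal charge.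

Which bonds are new? C1-C5 forms between the carbon of the nitrile sulfide and one end of the alkyne. S3-C9 forms between the sulfur and the other end of the alkyne. These two new bonds close the ring.

Which bonds are gone? Each atom pair bonded on the left is still bonded on the right, and only triple bonds give way. With the ring written in alternating bonds, C1-N7 drops to a double bond. C5-C9 drops to a double bond in the same step.

What sits at the reacting atoms? C1 bears the benzene ring, and the acetate ester group stands para to C1 on that ring. C5 bears the hydrogen of the alkyne. C9 bears the bromine, which places the bromine on the ring carbon bonded to S3.

The class is one in which two molecules become one; energies, geometries and harmonic frequencies alike come from B3LYP-D3(BJ)/def2-SVP, gas phase; the two reaction energies told here are taken between the separate, relaxed molecules of the two sides, as the product side's energy less the reactant side's; each species counts as an ideal gas at 1 atm, 298.15 K.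

For this step the calculation gives a reaction energy of -84.2 kcal/mol in electronic energy and of -68.3 kcal/mol in free energy: its correction is +15.9 kcal/mol.

The entropy term alone comes to +13.2 kcal/mol: the product is one molecule where two moved and turned freely, and that motion is now vibration; beside the entropy term stands +2.7 kcal/mol of zero-point energy and thermal enthalpy.

Leaving the class aside and counting all 22,021 computed steps in which two molecules become one, none larger than 28 non-hydrogen atoms, the middle one of the corrections is +18.1 kcal/mol; four in five stay between +16.1 kcal/mol and +19.7 kcal/mol; a step of an unknown class can go by this: add 18.1 kcal/mol to its electronic reaction energy, give or take 2.0 kcal/mol. That count is mostly of cycloadditions, though, and a whole class of any kind can lie outside its margin, often at about 15 kcal/mol.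

Among 396 counted steps of this class the median correction is +17.4 kcal/mol; +15.9 kcal/mol to +19.4 kcal/mol holds four in five; this step lies at the lower end of that range.

The class's rule gives a further step's reaction energy in free energy as its electronic reaction energy plus 17.4 kcal/mol, give or take 2.0 kcal/mol (how far that range reaches from its median); a margin here is on the correction alone, not on the reaction energy's own accuracy.

Worked on this step, the rule by the count of molecules gives -66.1 kcal/mol; computed: -68.3 kcal/mol; 2.2 kcal/mol apart, outside the count's margin of 2.0 kcal/mol.

With the class's median instead, -84.2 kcal/mol plus 17.4 kcal/mol makes -66.8 kcal/mol, 1.5 kcal/mol away from the computed -68.3 kcal/mol, inside the class's margin of 2.0 kcal/mol; here the class's rule comes nearer.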